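What could the forecaster see, and what was hidden from it? It saw the drawn structures, the list of bonds that change and the questions put to it. It saw no number of the calculation.

What do the structures show? The reactant is `N[C:4](=[C:3](N)[NH:8]O)[NH2:1]`. N1 bears H1 and is bonded to C4; N8 bears H8 and a hydroxy group and is bonded to C3. C3 and C4 are joined by a double bond, and each carries an amino group that takes no part. The products are `[H][H]` and `[H]/[N:1]=[C:4](N)/[C:3](N)=[N:8]/O`.

Which bonds change? H8-H1 forms. N8-H8 breaks, and N1-H1 breaks. C3-C4 drops to a single bond. N8-C3 rises to a double bond, and C4-N1 rises to a double bond. The atoms N1, C4, C3, N8, H8 and H1 close a ring of six at the saddle point.

How did the forecaster reason about the barrier? The forecaster reasoned that the two spectator amino groups would support the developing imine character at C3 and C4. It thought the hydroxy group would make N8 a reluctant giver of its hydrogen. The forecaster argued that two strong bonds from nitrogen to hydrogen would have to stretch at once, with help from the new bond expected only late in the stretching. On those grounds it expected a barrier above that of ordinary pericyclic rearrangements.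

How did it picture the geometry? The forecaster thought the two hydrogens would have to approach closely before the nitrogens release them, so it expected H8-H1 to be short yet longer than in dihydrogen itself. It expected N8-H8 to be clearly stretched. The forecaster judged that extended breaking bonds and an advanced forming bond would make a central transition state.

What does the saddle point look like? The calculation gives H8-H1 at 1.05 Å and N8-H8 at 1.53 Å and N1-H1 at 1.26 Å at the transition state. For the two breaking bonds, N8-H8 at the transition state, 1.53 Å, is longer than N1-H1, 1.26 Å.

How far has each bond come? A word on the measures is needed here: the bond orders are of Wiberg's kind, in the IAO basis and the charges are IAO charges, at B3LYP-D3(BJ)/def2-SVP on the data set's geometries. On the forming bond, H8-H1 stands at 37% of its change in bond order at the transition state. On the breaking bonds, N8-H8 stands at 58% of its change in bond order, and N1-H1 stands at 44% of its change in bond order. As an overall figure, on average the three forming and breaking bonds stand at 46% of their change in bond order. The calculation also gives a synchronicity of 0.87 at the transition state.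

What of the skeleton? The calculation gives an N8-C3 bond order of 1.38 at the transition state, a C3-C4 bond order of 1.26 and a C4-N1 bond order of 1.37.

How are the energies counted? Throughout, barriers are counted from the reactant as the data set optimised it on its own; unless something else is named they are given in electronic energy, in the gas phase, at B3LYP-D3/TZVP. The energies are the RGD1 data set's own, at B3LYP-D3/TZVP; the set assigned the saddle point to this reaction with a trained classifier and reports no path followed from it at a DFT level; bond orders and charges are ours, at B3LYP-D3(BJ)/def2-SVP on the data set's geometries.

How high is the barrier? The calculation gives a 60.1 kcal/mol barrier in electronic energy at B3LYP-D3/TZVP in the gas phase (above the reactant as the data set optimised it on its own).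

Where do the products stand? The calculation gives a reaction energy of 6.4 kcal/mol in electronic energy at B3LYP-D3/TZVP in the gas phase (between the molecules of the two sides, each as the data set optimised it on its own). For the back reaction it gives a 53.8 kcal/mol reverse barrier in electronic energy at B3LYP-D3/TZVP in the gas phase (above the separate products, each as the data set optimised it on its own).

What became of the guesses? On the height, the blind forecast of 45.0 kcal/mol for the barrier in electronic energy at B3LYP-D3/TZVP in the gas phase (above the reactant as the data set optimised it on its own) came out 15.1 kcal/mol too low. On the new bond between the hydrogens, the blind forecast of 1.05 Å for H8-H1 at the transition state came out exactly right, which counts as a hit. On the bond from the hydroxy-bearing nitrogen, the forecast of 1.40 Å for N8-H8 came out 0.13 Å too short, which counts as a hit. On the look of the saddle point, the blind forecast that the transition state would be central holds: the transition state is central.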